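How far along its path does the saddle point lie in `C[C:4]1=[C:1](OC(F)(F)F)[CH2:9][CH:5]=[CH:6][CH2:7]1>>C[c:4]1[c:1](OC(F)(F)F)[cH:9][cH:5][cH:6][cH:7]1.[H][H]`, and where does that put this step among its like?

Let us start with the bonds that have to be made and broken. One bond forms, H9-H7, between two hydrogens that sit on different carbons in the reactant. Two bonds break: H9-C9 and C7-H7.

The step drawn here, read from left to right, is a loss of dihydrogen from a cyclohexa-1,4-diene to an arene.

Now take the reactant slowly, `C[C:4]1=[C:1](OC(F)(F)F)[CH2:9][CH:5]=[CH:6][CH2:7]1`. Its ring has six carbon atoms, and we can walk round it by the labels. C4 is double-bonded to C1, C1 is joined to C9, and C9 is joined to C5. C5 is double-bonded to C6, C6 is joined to C7, and C7 is bonded back to C4. C9 and C7 each carry two hydrogens: H9 is one of the pair on C9, and H7 is one of the pair on C7. These two carbons stand opposite each other across the ring.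

Next, look at what the reacting atoms have around them. C4 bears a methyl group, and C1 bears a trifluoromethoxy group, attached through its oxygen. C9 has C1 as a neighbour, with the trifluoromethoxy group on it, and C7 has C4 as a neighbour, with the methyl group on it. On their other sides, C9 is joined to C5 and C7 to C6, and each of those two carbons carries one hydrogen and no group. Neither C1 nor C4 bears a hydrogen in the reactant or in the arene.

On the right of the arrow stand two molecules. One is dihydrogen, `[H][H]`, made of H9 and H7. The other is the arene, `C[c:4]1[cH:7][cH:6][cH:5][cH:9][c:1]1OC(F)(F)F`, with the methyl group on C4 and the trifluoromethoxy group on C1, on neighbouring ring carbons, as in the reactant. C9 and C7 keep one hydrogen each. Count the hydrogens on the ring: the reactant has six and the arene four, and the pair that has gone is H9 and H7.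

The ring bonds change with them. C9-C1, C9-C5, C4-C7 and C7-C6 each gain double-bond character. C1-C4 and C6-C5, drawn double in the reactant, become bonds of the arene ring.

A bond's progress is the share made of its change in Wiberg bond order from end to end of the path; the energies, electronic, in the gas phase, at B3LYP-D3(BJ)/def2-SVP, count from the minimum at the reactant end of the path. 48.6 kcal/mol is the barrier, -1.0 kcal/mol the reaction energy. The saddle point in numbers: H9-H7 1.03 Å (bond order 0.43), H9-C9 1.50 Å (bond order 0.46) and C7-H7 1.50 Å (bond order 0.46). There the three forming and breaking bonds have come 48% of their way on the mean; in its class, 113 steps computed alike, the median is 48% and eight of ten lie between 46% and 48%: this step lies at the upper edge of that span, within a point of its end. Of these steps the half with a reaction energy of -2.4 kcal/mol or under has its saddle points at a median of 47%, the other half at 48%: within a point of each other: in this class the two halves do not part; this step is of the less downhill half. Beside two other classes computed alike, from the most downhill on, each with its median reaction energy and the median of how far the bonds have come at its saddle points: 66 steps of the kind a 1,3-dipolar cycloaddition of a nitrile imine to a carbonyl group: -43.4 kcal/mol, 26%; 375 steps of the kind a Diels-Alder reaction of a 2-pyrone with an alkyne: -32.2 kcal/mol, 33%; this step's own class, 113 steps: -2.4 kcal/mol, 48%. Within 2 points of the median of this step's class: there lie eight of ten or more of its steps, and so much a next step of the class has to allow for.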